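`[N-:7]=[N+:6]=[O:1].CNC(=O)[CH:5]=[CH2:4]`

The ring of atoms in which the bonds change has five members at the saddle point, O1, N6, N7, C5 and C4, in the reaction `[N-:7]=[N+:6]=[O:1].CNC(=O)[CH:5]=[CH2:4]>>CNC(=O)[C@@H:5]1[N:7]=[N:6][O:1][CH2:4]1`.

The step drawn here, read from left to right, is a 1,3-dipolar cycloaddition of nitrous oxide to an alkene.

What are the two molecules? Nitrous oxide `[N-:7]=[N+:6]=[O:1]` is the chain N7, N6, O1, with a formal negative charge on the terminal N7 and a formal positive charge on the central N6. The alkene `[CH2:4]=[CH:5]C(=O)NC` has its double bond between C4 and C5. C4 is a methylene end; C5 bears one hydrogen and the carbonyl carbon of a secondary amide, whose nitrogen carries a methyl group.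

Which bonds change? O1-C4 forms and N7-C5 forms. O1-N6 drops to a single bond, and C4-C5 drops to a single bond.

What is new in the product? `CNC(=O)[C@H:5]1[CH2:4][O:1][N:6]=[N:7]1` is a five-membered ring with no formal charges; C4 is now a ring methylene bonded to O1, and C5, bonded to N7, is a stereocentre bearing the amide group.

In the steps of this class two molecules meet at the saddle point; either barrier is a height above the separated molecules; energies, harmonic frequencies and geometries are from B3LYP-D3(BJ)/def2-SVP, gas phase.

Vibrations keep half a quantum each even at absolute zero: the zero-point energy; its change on the way to the saddle point goes into the barrier.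

A barrier of 23.4 kcal/mol with zero-point energy stands beside this step's electronic barrier of 22.3 kcal/mol: the correction is +1.1 kcal/mol.

284 steps of the class are counted: their median correction is +1.0 kcal/mol, and four of five run from +0.7 kcal/mol to +1.2 kcal/mol; this step's correction lies inside that range.

The electronic barrier of a further step, raised by 1.0 kcal/mol, estimates the barrier with zero-point energy; the margin, 0.3 kcal/mol, was enough for at least four in five counted steps.

22.3 kcal/mol plus 1.0 kcal/mol makes 23.3 kcal/mol; computed: 23.4 kcal/mol; the gap, 0.1 kcal/mol, lies inside the margin.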